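What does the barrier of this step read in two kinds of calculation, and what do I allow for on a next step like it?

Let us begin with the drawing, `N[CH:8](C[CH:9]=[O:5])[CH:2](O)[OH:6]>>O[CH:2]=[O:6].N[CH:8]1C[CH:9]1[OH:5]`. The reactant is an open chain of four carbons. At one end, C2 carries two hydroxyl groups, one of them O6 with its hydrogen H6. C8, bonded to C2, carries an amino group and one hydrogen. At the other end stands the aldehyde carbon C9 with its oxygen O5, and a methylene group links C9 to C8. The steps classed with this one are steps that start from one molecule, taken from two public data sets and computed anew; they share one pattern of bonds with it: a carbon-carbon bond forms, a hydrogen-oxygen bond forms, a carbon-carbon bond breaks, a hydrogen-oxygen bond breaks, a carbon-oxygen single bond becomes a double bond and a carbon-oxygen double bond becomes a single bond. For the class it counts which bonds change and which of them share an atom, nothing else in the molecule; no member has more than 10 non-hydrogen atoms.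

On this chain, C2-C8 breaks, and O6-H6 breaks. C2-O6 rises to a double bond, and C2 departs as formic acid, `[O:6]=[CH:2]O`, bearing a hydrogen, the carbonyl oxygen O6 and a hydroxyl group. H6 passes to O5: O5-H6 forms, and C9-O5 drops to a single bond. C8-C9 forms as the new bond of the second product, `N[CH:8]1C[CH:9]1[OH:5]`. This product is a cyclopropane, a three-membered ring of C8, the methylene carbon and C9, with the amino group on C8 and the new hydroxyl group on C9. At the saddle point, the reacting atoms C2, C8, C9, O5, H6 and O6 form a ring of six atoms.

Barriers from the minimum at the reactant end of the path, in electronic energy, in the gas phase, on geometries optimised at B3LYP-D3(BJ)/def2-SVP. This step's barrier reads 54.5 kcal/mol at M06-2X/def2-TZVP and 56.7 kcal/mol at ωB97M-V/def2-TZVP, a move by +2.2 kcal/mol. Its class, 178 steps computed alike, has a median of +0.4 kcal/mol for that change, with eight of ten from -0.5 kcal/mol to +2.2 kcal/mol: this step lies at the upper edge of that span. The class's median move is small, +0.4 kcal/mol, so it is the allowance that counts; the barrier at ωB97M-V/def2-TZVP of a next step computed alike is estimated by its barrier at M06-2X/def2-TZVP with the class's median added, give or take 1.8 kcal/mol: of the steps counted, eight of ten or more bear that out. Taken as it is, this step's barrier at M06-2X/def2-TZVP misses the one at ωB97M-V/def2-TZVP by 2.2 kcal/mol; adding the median gives 54.9 kcal/mol and leaves 1.8 kcal/mol: within the allowance. This step is one of the 178 steps counted.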